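`COc1ccccc1[N:1]=[N+:2]=[N-:7].C[C:3]#[C:5]Br`

The bonds to make are N1-C3 and N7-C5, and this scheme gives the atoms their labels: `COc1ccccc1[N:1]=[N+:2]=[N-:7].C[C:3]#[C:5]Br>>COc1ccccc1-[n:1]1[n:2][n:7][c:5](Br)[c:3]1C`. As drawn, from left to right, this step is a 1,3-dipolar cycloaddition of an azide to an alkyne.

The azide is `COc1ccccc1[N:1]=[N+:2]=[N-:7]`, a benzene ring with two neighbouring substituents: a methoxy group on one carbon and the azide chain on the next. Its three nitrogens are joined in the order N1, N2, N7. N1 is the one bonded to the ring carbon and is drawn with a double bond to N2. N2 carries the formal plus charge and has a double bond to N7, which carries the formal minus charge. The alkyne is `C[C:3]#[C:5]Br`: C3 bears a methyl group, C5 bears a bromine atom, and C3-C5 is the triple bond between them. Neither alkyne carbon bears a hydrogen.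

So N1, which bears the benzene ring, has to bond to C3, the carbon with the methyl group, while N7, the bare end of the chain, has to bond to C5, the carbon with the bromine. The other bonds that change are N1-N2 and N2-N7, drawn double in the azide, and C3-C5, drawn triple in the alkyne; all become aromatic. The two atoms of each stay joined, and nothing comes off either molecule.

The product is `COc1ccccc1-[n:1]1[n:2][n:7][c:5](Br)[c:3]1C`, with a new five-membered ring, a triazole, made of three nitrogens and two carbons. In it N1 bears the methoxy-substituted benzene ring, C3 the methyl group and C5 the bromine, while N2 and N7 bear nothing outside the ring.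

Barriers from the separated molecules, in electronic energy, in the gas phase, on geometries optimised at B3LYP-D3(BJ)/def2-SVP. From B3LYP/def2-SVP to B3LYP-D3(BJ)/def2-SVP this step's barrier goes from 22.9 kcal/mol to 15.5 kcal/mol: by -7.4 kcal/mol. Its class, 125 steps computed alike, has a median of -6.6 kcal/mol for that change, with eight of ten from -8.0 kcal/mol to -5.2 kcal/mol: this step lies inside that span. The barrier at B3LYP/def2-SVP with the class's median added came within 1.4 kcal/mol of the barrier at B3LYP-D3(BJ)/def2-SVP in eight of ten or more of these steps: allow for as much on a next step of the class. On this step itself 22.9 kcal/mol with the median added gives 16.3 kcal/mol, 0.8 kcal/mol from the 15.5 kcal/mol at B3LYP-D3(BJ)/def2-SVP: within that allowance.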